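In `N#C[C:7]([CH:4]=[CH2:1])=[CH2:9]`, a cyano group sits on C7, an inner carbon of a four-carbon chain, and C7 is itself a reacting atom. C7 carries the methylene end C9 by a double bond and is joined by a single bond to C4. C4 bears one hydrogen and carries the second methylene end, C1, by a double bond. The cyano group therefore stands directly next to C9 and to C4, and C1 and C9 bear hydrogen alone. The other molecule, `C=C[CH:6]=[O:2]`, is an aldehyde whose carbon C6 bears one hydrogen, the oxygen O2 and a vinyl group. That vinyl group stands on a reacting atom, just as the cyano group does in the first molecule.

The whole change is written `N#C[C:7]([CH:4]=[CH2:1])=[CH2:9].C=C[CH:6]=[O:2]>>C=C[C@@H:6]1[CH2:9][C:7](C#N)=[CH:4][CH2:1][O:2]1`. The new bond C9-C6 forms between a methylene end and the aldehyde carbon, and the new bond C1-O2 forms between the other methylene end and the aldehyde oxygen. In the same step, C9-C7 drops to a single bond, C4-C1 drops to a single bond, C6-O2 drops to a single bond, and C7-C4 rises to a double bond. The reacting atoms form a ring of six atoms at the transition state, and its shape is endo.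

The product, `C=C[C@@H:6]1[CH2:9][C:7](C#N)=[CH:4][CH2:1][O:2]1`, contains a six-membered ring of five carbons and one oxygen, running O2, C6, C9, C7, C4, C1 and back to O2. The cyano group ends up on C7, a carbon of the one double bond in the ring. The vinyl group ends up on C6, the ring carbon bonded to O2, which keeps one hydrogen and is drawn as a stereocentre. C9 is now a ring methylene group between C6 and C7, and C1 is a ring methylene group between C4 and O2.

As drawn, this reaction is a hetero-Diels-Alder reaction of a diene with a heterodienophile; a card of that class is counted over 30 such reactions that we have computed ourselves, each with a path that joins its two ends; all of them pair a 2-substituted open-chain diene with an aliphatic aldehyde. A barrier counts from the separated molecules; all energies are electronic, at ωB97M-V/def2-TZVP//B3LYP-D3(BJ)/def2-SVP in the gas phase. From 19.1 kcal/mol to 29.4 kcal/mol run the middle eight tenths of the card's barriers; the median of all is 27.0 kcal/mol. Tried on its own members, each left out in turn, the median of the others misses the calculated barrier by 2.6 kcal/mol on the mean; 60% of these estimates lie within two kcal/mol. Left out in its turn, this reaction is given 27.0 kcal/mol. The calculation gives a barrier of 28.0 kcal/mol. This barrier lies inside the span in which eight of ten of the card's barriers lie. At 1.0 kcal/mol too low, the estimate's miss is smaller than the card's mean error of 2.6 kcal/mol. At the saddle point, C9-C6: between 2.03 Å and 2.10 Å in eight of ten of the card's reactions, 2.06 Å by the card's estimate, 2.11 Å in the calculation; C1-O2: between 1.95 Å and 2.04 Å in eight of ten of the card's reactions, 2.00 Å by the card's estimate, 1.95 Å in the calculation. By how far its bonds have changed, this is a central transition state.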